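`C[S@@:9](=[O:1])[CH2:2][CH2:3]C=O>>C[S:9][OH:1].O=C[CH:3]=[CH2:2]`

`C[S@@:9](=[O:1])[CH2:2][CH2:3]c1ccco1>>C[S:9][OH:1].c1coc([CH:3]=[CH2:2])c1`

The two reactions shown share their class: either one, taken from left to right as drawn, is a sulfoxide syn elimination.

Same in both, the formyl member and the 2-furyl member: the sulfoxide end of the molecule. The left-hand side is one molecule, in which S9 carries a methyl group, O1 and C2; C2 is bonded to C3, and C3 carries H3. The right-hand side is two molecules. One of them is identical for both members: a methyl group on S9, S9 bonded to O1, and O1 bonded to the former H3. The other is an alkene built from C3, C2 and the group that differs. Bond bookkeeping, once for both: H3-O1 is new. H3-C3 is gone, and C2-S9 is gone too. C3-C2 rises to a double bond, and S9-O1 drops to a single bond.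

The one change from member to member is the group on C3: a formyl group in the formyl member, a 2-furyl group in the 2-furyl member. The 2-furyl group is a five-membered ring with one oxygen, attached through the ring carbon next to that oxygen. On the left-hand side, either group is bonded directly to C3, so it stands on an atom whose bonds change. On the right-hand side it stands on C3 again, at one end of the new double bond.

The reaction energies compared are electronic ones, from the single level B3LYP-D3(BJ)/def2-SVP; lower means further towards the negative; at 1.0 kcal/mol or less apart, two reaction energies are too close to call; the structures of reactants and products were optimised once, in the gas phase, and both media use them; either member's reaction energy is a difference between the separate, relaxed molecules of the two sides: right-hand side less left-hand side.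

The formyl member has a reaction energy of 11.4 kcal/mol in the gas phase, the 2-furyl member one of 7.1 kcal/mol; the 2-furyl member's reaction energy is the lower of the two, by 4.3 kcal/mol.

The formyl member's reaction energy in a conductor-like polarizable continuum model of toluene amounts to 11.1 kcal/mol, the 2-furyl member's to 7.7 kcal/mol: the 2-furyl member is lower in reaction energy by 3.4 kcal/mol.

The 2-furyl member's reaction energy less the formyl member's equals the energy of an exchange on paper, in which the 2-furyl member's reaction runs forwards and the formyl member's backwards.

The formyl member's reaction energy shifts by -0.3 kcal/mol between the gas phase and the conductor-like model of toluene; the 2-furyl member's shifts by +0.6 kcal/mol; the difference reads -4.3 kcal/mol in the gas phase and -3.4 kcal/mol in the conductor-like model of toluene and so changes by 0.9 kcal/mol.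

Within the class (80 counted pairs from 76 reactions), the median sizes are 0.3 kcal/mol for the shift of a reaction energy and 0.5 kcal/mol for the change of a difference; in eight pairs out of ten the change stays at 0.9 kcal/mol or less; for the 46 pairs that can be ranked in the gas phase, the ranking in the conductor-like model of toluene is the same in 43, reversed in none and too close to call in 3; this pair was itself counted for the class.

For one more pair from the class, the difference in the gas phase serves as the estimate in the conductor-like model of toluene, to within 0.9 kcal/mol eight times out of ten; of the 46 ranked pairs the ranking survives in 43; for a single reaction energy the median shift, 0.3 kcal/mol, is not above the 0.5 kcal/mol by which a difference changes; the accuracy of the continuum model is not what these counts test.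

Held against that rule, this pair's difference changes by 0.9 kcal/mol, within the rule's 0.9 kcal/mol; in the gas phase as in the conductor-like model of toluene, the lower reaction energy belongs to the 2-furyl member.

How often such an estimate holds was counted on some computed cases of the class; for further cases it may hold less often.

With the geometries unchanged, a better level, ωB97M-V/def2-TZVP, gives gas-phase reaction energies of +17.4 kcal/mol for the formyl member and +16.1 kcal/mol for the 2-furyl member. In toluene, by the same solvent shifts as above, they become +17.1 kcal/mol for the formyl member and +16.7 kcal/mol for the 2-furyl member, so there the two reaction energies are too close to rank.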